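`C[Si](C)(C)[C:5]1=[CH:3][CH2:6][O:8][C:7](=O)[CH2:4]1>>C[Si](C)(C)[C:5]([CH:3]=[CH2:6])=[CH2:4].O=[C:7]=[O:8]`

`O=[C:7]1[CH2:4][CH:5]=[CH:3][CH2:6][O:8]1>>O=[C:7]=[O:8].[CH2:4]=[CH:5][CH:3]=[CH2:6]`

Taken from left to right as drawn, the one reaction is a retro-hetero-Diels-Alder loss of carbon dioxide from a 3,6-dihydro-2-pyranone to a diene and so is the other.

The trimethylsilyl member and the hydrogen member share one pattern of change. On the left-hand side of each stands one molecule, a six-membered ring of the atoms C4, C5, C3, C6, O8 and C7, with a double bond between C5 and C3. On the right-hand side of each stand two molecules, a diene and carbon dioxide, and the ring is gone. Two bonds break: C4-C7 and C6-O8. C7 and O8 belong to the carbon dioxide, where O8-C7 rises to a double bond. The chain C4, C5, C3, C6 is the diene: C4-C5 rises to a double bond, C3-C6 rises to a double bond, and C5-C3 drops to a single bond. The one group that is changed stands on C5: a trimethylsilyl group in the trimethylsilyl member, a hydrogen atom in the hydrogen member. C5 is itself an atom whose bonds change, as an end of C4-C5 and of C5-C3. It is bonded to C4, an end of the broken bond C4-C7, and C3 lies between it and C6, an end of the broken bond C6-O8. On the right-hand side the group stands on an inner carbon of the diene, with the methylene end C4 next to it.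

Which member has the lower, that is the more negative, reaction energy is said only for differences above 1.0 kcal/mol; structures are not part of the comparison: reactants and products are those optimised at B3LYP-D3(BJ)/def2-SVP for both levels; what is compared throughout is the electronic reaction energy in the gas phase; a reaction energy is, for both members, the difference between the separate, relaxed molecules of the two sides, left-hand side subtracted from right-hand side.

For the reaction energy at B3LYP-D3(BJ)/def2-SVP the calculation returns 4.2 kcal/mol for the trimethylsilyl member and 1.4 kcal/mol for the hydrogen member; the two differ by 2.8 kcal/mol, with the hydrogen member the lower.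

The trimethylsilyl member has a reaction energy of 3.8 kcal/mol at ωB97M-V/def2-TZVP, the hydrogen member one of 1.0 kcal/mol: a difference of 2.8 kcal/mol, and the hydrogen member lies lower.

The hydrogen member's reaction energy less the trimethylsilyl member's equals the energy of an exchange on paper, in which the hydrogen member's reaction runs forwards and the trimethylsilyl member's backwards.

The step from B3LYP-D3(BJ)/def2-SVP to ωB97M-V/def2-TZVP changes the reaction energy of the trimethylsilyl member by -0.4 kcal/mol and that of the hydrogen member by -0.4 kcal/mol: the difference stays at -2.8 kcal/mol, the same to the tenth.

For this class the count runs over 387 pairs, which draw on 306 reactions: a pair's difference changes by a median of 0.4 kcal/mol, against 1.3 kcal/mol for a reaction energy alone, both as sizes; in eight pairs out of ten the change is 1.2 kcal/mol or less; 285 pairs can be ranked at B3LYP-D3(BJ)/def2-SVP, and at ωB97M-V/def2-TZVP the ranking is unchanged in 254, reversed in none and lost, as too close, in 31; that count includes this pair.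

Given a further pair from this class, take the difference at ωB97M-V/def2-TZVP to be its value at B3LYP-D3(BJ)/def2-SVP: within 1.2 kcal/mol of that value eight times out of ten; in 254 of the 285 ranked pairs the lower member stays the same; the 0.4 kcal/mol of a difference compares with 1.3 kcal/mol for a reaction energy on its own: at least double; the 1.2 kcal/mol reflects how the differences scatter, not how accurate either level is.

The rule holds exactly here: the difference is the same to the tenth at both settings; at B3LYP-D3(BJ)/def2-SVP as at ωB97M-V/def2-TZVP, the lower reaction energy belongs to the hydrogen member.

How often such an estimate holds was counted on some computed cases of the class; for further cases it may hold less often.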